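For the step `c1c(ccc(C)c1)-c1cc(ccc1O)Oc1c(C)cc(N(C[CH:8]=[CH2:5])C(=O)C(O)=O)[c:1]c1C>>O(c1cc(c(cc1)O)-c1ccc(cc1)C)c1c([c:1]2c(N(C[C@H:8]2[CH2:5])C(C(=O)O)=O)cc1C)C`, how long is the forming C8-C1 bond at the saddle point, and how high is the barrier?

In the reactant C1 is a ring carbon that bears the unpaired electron. The ring carbon on one side of C1 carries the nitrogen, and the ring carbon on the other side carries a methyl group. The nitrogen bears an oxalyl group and an allyl group, whose inner alkene carbon is C8 and whose terminal carbon is C5. One bond forms, C8-C1, and C5-C8 becomes a single bond, leaving the unpaired electron on C5. As drawn, the step is a five-membered ring closure by an aryl radical onto an allyl group.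

The forecaster reasoned that the aryl radical would be very reactive because its unpaired electron would lie in an in-plane orbital with strong s character. The forecaster judged the new carbon-carbon bond much stronger than the alkene pi bond lost, so the step should be strongly exothermic and the transition state should be early. A unimolecular closure should pay only a small entropy penalty for freezing the rotations of the allyl arm. The forecaster reasoned that this penalty would add to the electronic barrier. The forming C8-C1 bond should be long at the transition state, somewhat tightened by the tether.

Now the geometry. The optimised saddle point shows C8-C1 of length 2.30 Å in the transition structure, against a C8-C1 distance of 1.52 Å at the path's end. The blind guess of 2.30 Å for C8-C1 at the saddle is exactly the calculated value. For the bond between C5 and C8 the optimised structures show C5-C8 measuring 1.32 Å at the path's reactant end, a C5-C8 distance of 1.35 Å in the transition state and a C5-C8 distance of 1.48 Å at the product end.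

How high does the barrier lie? Gas-phase free energy (low modes after Grimme, 298 K, 1 atm) is meant, counted from the minimum on the reactant side. Both geometries and energies come from the neural network potential OrbMol v2. The closure has a barrier of 2.9 kcal/mol. The blind guess of 7.0 kcal/mol for the barrier lies 4.1 kcal/mol over the calculated value. For the whole step the calculation gives a -33.6 kcal/mol reaction energy, between the two end minima. The path began from one initial conformer. The potential was trained to match ωB97M-V in def2-TZVPD.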